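On seeing the structures, the forecaster thought of a small ring that would open while a carbon substituent shifts to the neighbouring ring atom. The reactant is `[H]/N=[C:9]1\[O:5][C:2]1(CN)[CH2:3]C`, a three-membered ring made of C2, O5 and C9. C9 carries an exocyclic imine nitrogen, and C2 carries an aminomethyl group and an ethyl group whose methylene carbon is C3. The product is `[H]/N=[C:9](/[CH2:3]C)[C:2](CN)=[O:5]`, an open chain in which C2 holds a carbonyl oxygen, O5, and the ethyl group stands on C9. Between the two drawings C3-C9 forms, C3-C2 breaks and C9-O5 breaks, while C2-O5 rises to a double bond.

The forecaster reasoned that opening the small ring and making a carbon-oxygen double bond should release energy, and it thought that this should pull the transition state toward the reactant side. Against that, the forecaster argued that a primary alkyl carbon would be a reluctant migrating group, one that should bridge C2 and C9 through two partial bonds with no lone pair or aryl group to support it. The forecaster pictured O5 feeding electron density into the developing carbonyl, and it expected the imine nitrogen to take up charge while C9 gives up its bond to oxygen. A carbon-carbon bond and a ring bond to oxygen would both have to give way, so the forecaster expected a barrier that costs something without being prohibitive. For the geometry, the forecaster assumed that the breaking C3-C2 bond would be stretched beyond a normal single bond and that the forming C3-C9 bond would be the longer of the two. Weighing the expected release of energy against the amount of bond reorganisation, the forecaster judged that the transition state would be central.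

The saddle point and the energies are the RGD1 data set's: electronic energies at B3LYP-D3/TZVP in the gas phase, each side as the set optimised it. The set assigned the saddle point to this reaction with a trained classifier and reports no path followed from it at a DFT level. Bond orders (Wiberg, IAO basis) and IAO charges are ours, at B3LYP-D3(BJ)/def2-SVP on the set's geometries.

At the saddle point the reacting atoms C3, C2, O5 and C9 form a ring of four atoms. For the new carbon-carbon contact the optimised structure has C3-C9 measuring 2.22 Å at the transition state. On that distance: the forecast of 2.12 Å for C3-C9 came out 0.10 Å too short, which counts as a hit. The bond that the migrating carbon gives up comes next, and the same geometry shows C3-C2 measuring 1.88 Å. The forecast of 1.98 Å for C3-C2 came out 0.10 Å too long, which counts as a hit. The third distance of the set belongs to the ring bond to oxygen, with C9-O5 measuring 2.34 Å.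

The bond orders say how much of each change is present in this one picture. For the two carbon-carbon bonds, C3-C9 has made 28% of its change in bond order, and C3-C2 has made 50% of its change in bond order. For the ring bond to oxygen, C9-O5 has made 86% of its change in bond order. The carbonyl partner shows a C2-O5 bond order of 1.42. Averaged over the set, the three forming and breaking bonds have made 54% of their change in bond order on average, and the spread among them is expressed by a synchronicity of 0.71 at the transition state. As to where the saddle point lies between the two sides, the blind forecast that the transition state would be central holds: the transition state is central.

The energies remain. For the overall change the data set has a reaction energy that comes to -25.3 kcal/mol. The way back meets a reverse barrier above the product that comes to 71.2 kcal/mol. In the forward direction the calculation finds a barrier above the reactant that comes to 45.9 kcal/mol. Concerning this height, the blind forecast of 27.0 kcal/mol for the barrier came out 18.9 kcal/mol too low.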